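Two bonds must form and two must break in `FC(F)[CH2:9][OH:3].FC(F)(F)[C:1](c1ccco1)=[O:8]>>FC(F)[CH:9]=[O:3].FC(F)(F)[C@@H:1](c1ccco1)[OH:8]`: H9-C1 and H3-O8 form, H9-C9 and O3-H3 break. Both hydrogens leave the alcohol `[OH:3][CH2:9]C(F)F` for the ketone `[O:8]=[C:1](c1ccco1)C(F)(F)F`; C9-O3 rises to a double bond and C1-O8 drops to a single bond. The second reaction keeps that alcohol and the trifluoromethyl group and replaces the 2-furyl group on C1 by a 1,3-dioxolan-2-yl group, giving the ketone `[O:8]=[C:1](C1OCCO1)C(F)(F)F`. The varied group stands directly on a reacting atom: C1 is the carbon that takes up H9. How high is the barrier with each group, and what happens to the four distances at the transition state?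

Energies are given in electronic energy at ωB97M-V/def2-TZVP//B3LYP-D3(BJ)/def2-SVP in the gas phase and a barrier is counted from the separated molecules, unless something else is named. In the calculation, going from the 1,3-dioxolan-2-yl member to the 2-furyl member raises the barrier in electronic energy above the separated molecules at ωB97M-V/def2-TZVP//B3LYP-D3(BJ)/def2-SVP in the gas phase by 4.5 kcal/mol, from 29.2 kcal/mol to 33.7 kcal/mol.

Now the transition states. The charges are IAO charges and the bond orders are of Wiberg's kind, in the IAO basis, at B3LYP-D3(BJ)/def2-SVP. The group stands on C1. How long is H9-C1 in the two optimised structures? H9-C1 at the transition state of the 1,3-dioxolan-2-yl member, 1.33 Å, is shorter than that bond at the transition state of the 2-furyl member, 1.37 Å. O8 is the other end of C1-O8 and takes up H3. What length does H3-O8 reach? H3-O8 at the transition state of the 1,3-dioxolan-2-yl member, 1.21 Å, is longer than that bond at the transition state of the 2-furyl member, 1.14 Å. What of H9-C9 on the alcohol side, and of the charges on the reacting atoms? The two members are about the same in the H9-C9 distance, the charge on H9, the charge on C9, the charge on O3, the charge on H3, the charge on C1 and the charge on O8, all at the transition state.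

How evenly do the four bonds change within each member? Computed progress gives this balance: H3-O8 and O3-H3 are about equally far along at the transition state of the 2-furyl member, and H9-C9 and H9-C1 are about equally far along at the transition state of the 2-furyl member. For the other group, H9-C1, H3-O8, H9-C9 and O3-H3 are about equally far along at the transition state of the 1,3-dioxolan-2-yl member. As for the position on the path, the transition state is central in both members.

Where does each step end? In the calculation, the reaction energy in electronic energy between the separate, relaxed molecules of the two sides at ωB97M-V/def2-TZVP//B3LYP-D3(BJ)/def2-SVP in the gas phase for the 2-furyl member, 5.1 kcal/mol, is higher than that for the 1,3-dioxolan-2-yl member, -3.0 kcal/mol. The barriers have a second computed pair beside them: the barrier in electronic energy above the separated molecules at B3LYP-D3(BJ)/def2-SVP in the gas phase for the 1,3-dioxolan-2-yl member, 18.4 kcal/mol, is lower than that for the 2-furyl member, 24.2 kcal/mol.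

The bond still open is O3-H3, the one that gives up H3. O3-H3 at the transition state of the 1,3-dioxolan-2-yl member, 1.17 Å, is shorter than that bond at the transition state of the 2-furyl member, 1.24 Å. Does the O3-H3 distance at the transition state go along with the barrier in this pair?

In this pair the lower barrier in electronic energy above the separated molecules at ωB97M-V/def2-TZVP//B3LYP-D3(BJ)/def2-SVP in the gas phase goes with the shorter O3-H3 distance at the transition state.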